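Read as drawn, the reactant `CC(=O)O[C:2]1=[CH:3][C:1](=[O:9])[C:8](=[O:7])[O:6]1` carries an acetoxy group on C2, and two carbonyl groups stand on adjacent carbons, with O9 on C1 and O7 on C8. The whole step is `CC(=O)O[C:2]1=[CH:3][C:1](=[O:9])[C:8](=[O:7])[O:6]1>>CC(=O)O[C:2]([CH:3]=[C:1]=[O:9])=[O:6].[C-:8]#[O+:7]`. As drawn, from left to right, this step is a loss of carbon monoxide from a furan-2,3-dione to an alpha-oxoketene.

The reactant is a five-membered ring of four carbons and one oxygen. The product side holds two molecules: the open-chain ketene `CC(=O)O[C:2](=[O:6])[CH:3]=[C:1]=[O:9]` and carbon monoxide `[C-:8]#[O+:7]`. Two bonds break, O6-C8 and C8-C1, and these are the two ring bonds at C8. The ring opens at O6, and C8 departs with O7 as a separate molecule. No bond forms between atoms that are unbonded in the reactant; every new bond order lies between atoms already joined. O6-C2 rises to a double bond, and C2 becomes a carbonyl carbon, with the acetoxy oxygen now linking two carbonyl carbons in an anhydride unit. C3-C2 drops to a single bond. C1-C3 rises to a double bond, and C1 then carries double bonds to both C3 and O9, the ketene unit of the product. C8-O7 rises to a triple bond, drawn with a formal negative charge on C8 and a formal positive charge on O7.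

In this class one molecule becomes two; geometries, harmonic frequencies and energies are all computed at B3LYP-D3(BJ)/def2-SVP in the gas phase; each reaction energy is the difference between the separate, relaxed molecules of the two sides: what the product side has, less what the reactant side has; 298.15 K, every species an ideal gas at 1 atm. For this step the calculation gives a reaction energy of 12.5 kcal/mol in electronic energy and of -3.6 kcal/mol in free energy: its correction is -16.1 kcal/mol. One molecule ends as two, so vibration has turned into free motion: the entropy term alone comes to -13.4 kcal/mol; the rest of the correction, -2.7 kcal/mol, is zero-point energy and thermal enthalpy. Across all classes, over 8,144 computed steps in which one molecule becomes two (none larger than 24 non-hydrogen atoms), around a median of -15.1 kcal/mol, four in five of the corrections lie from -17.1 kcal/mol to -13.3 kcal/mol; a step of an unknown class can go by this: take 15.1 kcal/mol off its electronic reaction energy, give or take 2.0 kcal/mol. The margin is too narrow for some kinds of splitting, though, which take off about 18 kcal/mol. In this class by itself 350 steps are counted: a median correction of -15.7 kcal/mol, with four in five from -16.2 kcal/mol to -14.9 kcal/mol; the step told here stands inside that range. The class's rule gives a further step's reaction energy in free energy as its electronic reaction energy less 15.7 kcal/mol, give or take 0.8 kcal/mol (how far that range reaches from its median); such a margin covers the correction alone and says nothing of how accurate either reaction energy is. Here the rule by the count of molecules yields -2.6 kcal/mol and the calculation -3.6 kcal/mol: a gap of 1.0 kcal/mol, inside that rule's margin of 2.0 kcal/mol. The class's rule, worked likewise: 12.5 kcal/mol less 15.7 kcal/mol gives -3.2 kcal/mol, 0.4 kcal/mol from the computed -3.6 kcal/mol, inside the class's margin of 0.8 kcal/mol; here the class's rule comes nearer. With the geometries unchanged, a better level, ωB97M-V/def2-TZVP, gives this step an electronic reaction energy of +5.4 kcal/mol.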